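The ring of atoms in which the bonds change has five members at the saddle point of this reaction: `CC(=O)[C@:5]1([Se@@:2](C)=[O:3])CCCC[CH2:4]1>>CC(=O)[C:5]1=[CH:4]CCCC1.C[Se:2][OH:3]`.

As drawn, from left to right, this step is a selenoxide syn elimination.

What is the reactant? It is a cyclohexane, a saturated ring of six carbons, with both of its substituents on one ring carbon, C5. One is an acetyl group, joined through its carbonyl carbon. The other is a selenium atom, Se2, which carries a methyl group and a doubly bonded oxygen, O3. Se2 is drawn with a defined configuration. C5 bears no hydrogen. Its ring neighbour C4 is a methylene carbon, and one of its two hydrogens is called H4 here. The other four ring carbons are methylene carbons as well.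

Which atoms make up the ring of five? At the saddle point it runs from C5 to Se2, from Se2 to O3, from O3 to H4, from H4 to C4, and from C4 back to C5. Each of these links is a bond that changes.

Which bonds are lost and which are new? Two bonds break: H4-C4, which takes the hydrogen off the ring carbon, and C5-Se2, which detaches the selenium from the ring. One bond forms: H4-O3. In the same step C4-C5 rises to a double bond and Se2-O3 drops to a single bond. The acetyl group and the methyl group on selenium stay as drawn.

What comes out? Two molecules. One is the cyclohexene `CC(=O)[C:5]1=[CH:4]CCCC1`: its ring holds a new double bond between C4 and C5, C5 bears the acetyl group, and C4 bears one hydrogen. The other is `C[Se:2][OH:3]`, in which Se2 holds its methyl group and O3 by single bonds, and O3 bears the former H4.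

In this class one molecule passes through the saddle point; level, geometries and harmonic frequencies: B3LYP-D3(BJ)/def2-SVP; an ideal gas, 298.15 K, 1 atm; barriers count from the reactant at its lowest located minimum. A Gibbs free energy of activation adds to the electronic barrier the changes in zero-point energy, thermal enthalpy and, times minus the temperature, entropy. This reaction's barrier: 17.7 kcal/mol in electronic energy, 15.2 kcal/mol in free energy; the correction is -2.5 kcal/mol. 69 reactions counted for the class: a median correction of -3.6 kcal/mol, four in five between -4.3 kcal/mol and -3.0 kcal/mol; here it lies over that range. Among these reactions a correction of -3.6 kcal/mol brought the electronic barrier to the one in free energy, within a margin of 0.7 kcal/mol, in at least four cases in five. For this reaction the median correction gives 14.1 kcal/mol, the computed barrier 15.2 kcal/mol: a gap of 1.1 kcal/mol, outside the margin. B3LYP-D3(BJ)/def2-SVP puts this step's electronic barrier too low: on the same geometries ωB97M-V/def2-TZVP gives 28.4 kcal/mol.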